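How high is the barrier to turning the pyrazole against the fused furopyridine in this molecule? Start with the drawing: `c1cc2c(-c3[cH:3][c:9]4[c:6](-[c:8]5[c:5]([CH3:2])n(n[cH:4]5)C)[cH:1]nc(c4o3)N)csc2cn1`. Energies and coordinates were obtained with the neural network potential OrbMol v2. The moving part is C8-C6, with C8 in the pyrazole and C6 in the pyridine ring of the furopyridine. The pyridine ring also carries an amino group, and the furan carries a thienopyridine, both placed away from the moving bond. No bond forms or breaks: this is a biaryl-type turn through the plane. Around C8-C6, C4 bears a hydrogen, C5 bears a methyl group, C1 bears a hydrogen and C9 belongs to a fused ring.

The forecaster saw a real obstacle on each side: the methyl group on C5, and the furan hydrogen H3, which the fused carbon C9 held in a peri position. In the passage taken here, the forecaster pictured the methyl hydrogens pressing against H1 while H4 met H3, and judged the other passage worse, as it would push the methyl towards H3. The pyrazole was thought to splay its outer bonds wide, carrying the methyl and H4 away from the partner ring, while the fused furan pulled H3 back and made that peri contact mild. The forecaster reasoned that the bonds around C8 and C6 could also bend outward a little, and that conjugation between the electron-rich pyrazole and the pyridine ring would partly repay the cost of flattening. This led the forecaster to a twisted minimum near the middle of the range and a modest barrier. The methyl, in this view, would rotate to present its hydrogens symmetrically towards H1 at the flat point.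

Now for the calculation. Barriers start from the starting form, in gas-phase electronic energy. The turn takes a climb of 3.7 kcal/mol to the saddle point. The barrier rests on a single starting conformer. For the barrier the forecast came to 3.5 kcal/mol, 0.2 kcal/mol too low. The end lies at 0.1 kcal/mol against the start, which counts as level. The potential aims to copy ωB97M-V with def2-TZVPD.

The geometry comes next. At the transition state C5 faces C1 and C4 faces C9. The passage with C5 facing C9 was not computed. The dihedral angle C5-C8-C6-C9 measures 180° at the saddle. On the edge where C5 faces C1, the closest contact at the saddle point is H2···H1 at 2.17 Å. At the saddle point, where C4 meets C9, H4···H3 is down to 1.96 Å. C8-C6 is 1.47 Å at all three points. The angle C8-C6-C9 passes from 122° at the start to 123° in the transition state and to 122° at the end. The angle between the two ring planes moves from about 50° through 0° at the saddle point to about 50°. On the twist at the start the forecaster named 48°, which is about 2° too narrow.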